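The bonds to be made and broken in `Clc1ccccc1/[N:5]=[CH:9]/[C:1]1=[C:7]([CH3:6])CCC1>>Clc1ccccc1[NH:5]/[CH:9]=[C:1]1/CCC[C:7]1=[CH2:6]` are H6-N5, which forms, and H6-C6, which breaks. The step drawn here, read from left to right, is a [1,5] sigmatropic shift of hydrogen from a methyl group, cis to the imine carbon and facing the lone pair of nitrogen, to the nitrogen of a 1-azadiene, giving a dienamine.

The reactant is an imine built on a cyclopentene. Its ring has five members: C1 and C7, which share the ring double bond, and three methylene groups. C1 carries the imine carbon C9, which bears one hydrogen and is double-bonded to N5. C7 carries the methyl carbon C6, and H6 is one of the three hydrogens on that carbon. Besides C9, N5 carries a benzene ring, which has a chlorine on the carbon next to the one bonded to N5. N5 bears no hydrogen in the reactant. The atoms N5, C9, C1, C7 and C6 make up an unbranched chain of five heavy atoms, and H6 is transferred from one end of that chain to the other. Both structures are neutral, with no formal charges.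

In the product, N5 bears the former H6, the benzene ring and C9. C9-N5 drops to a single bond and C1-C9 rises to a double bond, which lies outside the ring. C7-C1 drops to a single bond and C6-C7 rises to a double bond, leaving C6 as a terminal methylene group. The two new double bonds stand on adjacent ring atoms.

Counted from the reactant at its lowest located minimum: electronic energies, gas phase, geometries from B3LYP-D3(BJ)/def2-SVP throughout. The barrier of this step: 28.5 kcal/mol at B3LYP/def2-SVP; 27.3 kcal/mol at B3LYP-D3(BJ)/def2-SVP; the move, -1.2 kcal/mol. The class's own record, 193 steps computed alike: a median move of -0.7 kcal/mol, eight of ten from -1.4 kcal/mol to -0.4 kcal/mol: this step lies inside that span. On a next step computed alike the B3LYP/def2-SVP barrier and the class's median together estimate the barrier that B3LYP-D3(BJ)/def2-SVP would give, allowance 0.7 kcal/mol: it held in eight of ten or more of these steps. Left as they are, this step's two barriers are 1.2 kcal/mol apart; once the median is added the distance is 0.5 kcal/mol (the sum: 27.8 kcal/mol): within the allowance. The 193 steps counted include this step.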